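Question: how high is the barrier of the step below, and which numbers can stand for that one saddle point?

The bonds to be made and changed carry their atom labels in `C/[N:4]=[C:6](\c1ccc(C(=O)C(F)(F)F)cc1)[N:5]=[N+:3]=[N-:2]>>C[n:4]1[c:6](-c2ccc(C(=O)C(F)(F)F)cc2)[n:5][n:3][n:2]1`. N4-N2 forms, and it is the one new bond of the step. No bond breaks as drawn. C6-N5 goes up in bond order, while N4-C6 and N3-N2 go down in bond order, and N5-N3 goes from double to aromatic as drawn. The open-chain reactant has a methyl group on N4 and a para-substituted phenyl ring on C6, with the azide chain on the other side of C6. The product carries a five-membered ring of one carbon and four nitrogens. The step drawn here, read from left to right, is an azide-tetrazole ring closure.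

How high is the saddle point, and what happens to that height when the kind of energy, the level or the medium is changed? Energies are given in electronic energy at ωB97M-V/def2-TZVP//B3LYP-D3(BJ)/def2-SVP in the gas phase, unless something else is named, and a barrier is counted from the reactant at its lowest located minimum. For this saddle point the calculation gives a 14.0 kcal/mol barrier in electronic energy above the reactant at its lowest located minimum at ωB97M-V/def2-TZVP//B3LYP-D3(BJ)/def2-SVP in the gas phase.

The vibrations enter next. With zero-point energy included, the calculation arrives at a 13.5 kcal/mol barrier in electronic energy with zero-point energy above the reactant at its lowest located minimum at ωB97M-V/def2-TZVP//B3LYP-D3(BJ)/def2-SVP in the gas phase. Enthalpy comes next, with a 13.0 kcal/mol barrier in enthalpy above the reactant at its lowest located minimum at ωB97M-V/def2-TZVP//B3LYP-D3(BJ)/def2-SVP in the gas phase. The free energy then brings a 14.3 kcal/mol barrier in free energy (harmonic, 1 atm) above the reactant at its lowest located minimum at ωB97M-V/def2-TZVP//B3LYP-D3(BJ)/def2-SVP in the gas phase.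

The treatment of low modes after Grimme gives each vibration an entropy between that of a harmonic oscillator and that of a free rotor, closer to the rotor the softer the vibration, and it leaves zero-point energy and enthalpy harmonic. With this treatment the saddle point stands at a 14.1 kcal/mol barrier in free energy (low modes after Grimme, 1 atm) above the reactant at its lowest located minimum at ωB97M-V/def2-TZVP//B3LYP-D3(BJ)/def2-SVP in the gas phase.

The standard state remains to be changed. The harmonic treatment now gives a 14.3 kcal/mol barrier in free energy (harmonic, 1 M) above the reactant at its lowest located minimum at ωB97M-V/def2-TZVP//B3LYP-D3(BJ)/def2-SVP in the gas phase. The treatment of low modes gives a 14.1 kcal/mol barrier in free energy (low modes after Grimme, 1 M) above the reactant at its lowest located minimum at ωB97M-V/def2-TZVP//B3LYP-D3(BJ)/def2-SVP in the gas phase.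

What do other levels make of the same geometries? With the saddle point and the minima on both sides kept as optimised at B3LYP-D3(BJ)/def2-SVP, the barrier in electronic energy above the reactant at its lowest located minimum in the gas phase comes to 13.2 kcal/mol at B3LYP-D3(BJ)/def2-SVP, 11.7 kcal/mol at B3LYP-D3(BJ)/6-31G(d), 13.8 kcal/mol at PBE0-D3(BJ)/def2-SVP, 14.4 kcal/mol at ωB97X-D/6-311+G(d,p) and 14.0 kcal/mol at ωB97M-V/def2-TZVP. Set against the geometry's own level, going from B3LYP-D3(BJ)/def2-SVP to B3LYP-D3(BJ)/6-31G(d)//B3LYP-D3(BJ)/def2-SVP, in electronic energy in the gas phase, lowers the barrier, counted from the reactant at its lowest located minimum, by 1.6 kcal/mol. In the next comparison, going from B3LYP-D3(BJ)/def2-SVP to PBE0-D3(BJ)/def2-SVP//B3LYP-D3(BJ)/def2-SVP, in electronic energy in the gas phase, moves the barrier, counted from the reactant at its lowest located minimum, by 0.5 kcal/mol, which counts as about the same. In the remaining one, going from B3LYP-D3(BJ)/def2-SVP to ωB97X-D/6-311+G(d,p)//B3LYP-D3(BJ)/def2-SVP, in electronic energy in the gas phase, raises the barrier, counted from the reactant at its lowest located minimum, by 1.2 kcal/mol.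

Two solvents, each under two continuum models, come last. For the polar one, going from the gas phase to a conductor-like polarizable continuum model of acetonitrile at B3LYP-D3(BJ)/def2-SVP, in electronic energy, moves the barrier, counted from the reactant at its lowest located minimum, by 0.6 kcal/mol, which counts as about the same. In its second model, going from the gas phase to the SMD (solvation model based on density) continuum model of acetonitrile at B3LYP-D3(BJ)/def2-SVP, in electronic energy, lowers the barrier, counted from the reactant at its lowest located minimum, by 1.3 kcal/mol. For the other solvent, going from the gas phase to a conductor-like polarizable continuum model of toluene at B3LYP-D3(BJ)/def2-SVP, in electronic energy, moves the barrier, counted from the reactant at its lowest located minimum, by 0.3 kcal/mol, which counts as about the same. In its second model, going from the gas phase to the SMD (solvation model based on density) continuum model of toluene at B3LYP-D3(BJ)/def2-SVP, in electronic energy, moves the barrier, counted from the reactant at its lowest located minimum, by 0.9 kcal/mol, which counts as about the same.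

Where does the step lead? The step has a -17.8 kcal/mol reaction energy in electronic energy between the minima at the two ends of the path at B3LYP-D3(BJ)/def2-SVP in the gas phase. The path ends with a -22.9 kcal/mol reaction energy in electronic energy between the minima at the two ends of the path at ωB97M-V/def2-TZVP//B3LYP-D3(BJ)/def2-SVP in the gas phase.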